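The bond to be made in `C[C:6](=[C:3](N)N)/[C:1](N)=[CH:5]\C>>C[C:6]1=[C:1](N)[CH:5](C)[C:3]1(N)N` is C3-C5, and the bonds to be remade are C3-C6, C1-C6 and C1-C5. A carbon-carbon bond forms, a carbon-carbon single bond becomes a double bond and two carbon-carbon double bonds become single bonds: this step and the other members of its class, steps that start from one molecule, taken from a public data set and computed anew, share this pattern of bonds. Membership goes by the changing bonds and by which of them share an atom, not by what else the molecule bears; the largest member has 10 non-hydrogen atoms. The reactant is an open-chain conjugated diene whose four-carbon backbone runs C3, C6, C1, C5, with double bonds between C3 and C6 and between C1 and C5 and a single bond between C6 and C1. C3, one end of this backbone, bears two amino groups, C6 carries a methyl group and C1 carries one amino group, while C5, the other end, carries a methyl group and a hydrogen atom. In the step C3-C5 forms and joins the two ends of the backbone. C3-C6 drops to a single bond, C1-C5 drops to a single bond, and C1-C6 rises to a double bond. The product is a cyclobutene, with a ring of four carbon atoms made up of C1, C5, C3 and C6. In this new ring C3 is a saturated carbon holding both amino groups and joined to C5, a saturated carbon with a methyl group and a hydrogen atom; the ring double bond links C1, with its amino group, to C6, with its methyl group. On geometries from B3LYP-D3(BJ)/def2-SVP throughout: electronic energies in the gas phase, with barriers from the minimum at the reactant end of the path. At B3LYP-D3(BJ)/def2-SVP this step's barrier is 41.0 kcal/mol, at ωB97M-V/def2-TZVP 43.1 kcal/mol: a move by +2.1 kcal/mol. The 388 steps of its class computed alike show +1.2 kcal/mol in the median for that change, eight of ten between -0.1 kcal/mol and +2.5 kcal/mol: this step lies inside that span. A median move of +1.2 kcal/mol is less than the scatter around it: the allowance counts for more than the median; for a next step of this class computed alike, add the class's median to its barrier at B3LYP-D3(BJ)/def2-SVP and allow 1.3 kcal/mol either way for the barrier at ωB97M-V/def2-TZVP: the sum lay that near in eight of ten or more of the steps counted. With nothing added this step's barriers at B3LYP-D3(BJ)/def2-SVP and at ωB97M-V/def2-TZVP lie 2.1 kcal/mol apart; the sum with the median, 42.2 kcal/mol, is 0.9 kcal/mol off, within the allowance. The 388 steps counted include this step.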